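A four-membered ring has to close here, and the forecaster reasoned that such a closure should cost dearly. I start from the same place it did: the open chain `N/[N:2]=[C:5](N)\[CH:6]=[CH:4]\N` and the ring `N[N:2]1[C:5](N)=[CH:6][C@H:4]1N`.

I read the chain. N2 is doubly bonded to C5. C5 is singly bonded to C6. C6 is doubly bonded to C4. N2 and C4 are the two ends. Each end carries a nitrogen substituent, and C5 carries an amino group as well.

I read the ring. C4-N2 forms. C6-C4 drops to a single bond. C5-C6 rises to a double bond. C5-N2 drops to a single bond. Four atoms make up the ring, and C4 becomes a stereocentre.

Now the reasoning of the forecast. The forecaster thought of this as an electrocyclic closure of a four-atom conjugated chain. It reasoned that the small ring would be costly and that the conjugation of the chain would be given up. The forecaster held that the chain would have to twist before the ends could bond. It thought the amino groups should spread charge and trim the barrier somewhat. The product was expected to lie above the open chain, so the forecaster concluded that the transition state should be late. A late saddle point would mean a new bond already on its way toward the ring's single bond, the forecaster argued.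

I turn to the calculation, geometry before energy. At the saddle point the calculation gives C4-N2 measuring 2.15 Å at the transition state, with a single imaginary frequency of 448i cm-1. In the ring it gives C4-N2 measuring 1.56 Å at the product end of the path.

How far have the bonds moved? A convention comes in here: bond orders are Wiberg bond orders in the IAO basis and charges are IAO charges, at B3LYP-D3(BJ)/def2-SVP. The calculation gives a bond order of 0.42 for C4-N2 at the transition state, and C4-N2 has made 46% of its change in bond order. Around the ring the calculation gives a bond order of 1.18 for C6-C4, a bond order of 1.49 for C5-C6 and a bond order of 1.21 for C5-N2. As for the course of the path, the path has a single stage.

What of the charges on the two ends? For N2 the calculation gives -0.28 e on N2 at the reactant end of the path and -0.35 e on N2 at the transition state. For C4 it gives 0.00 e on C4 at the reactant end of the path and 0.08 e on C4 at the transition state.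

Now I need energies, and for those the level is ωB97M-V/def2-TZVP//B3LYP-D3(BJ)/def2-SVP in the gas phase and the energies are given in electronic energy, unless something else is named; a barrier is counted from the minimum at the reactant end of the path. The calculation gives a 49.2 kcal/mol barrier in electronic energy above the minimum at the reactant end of the path at ωB97M-V/def2-TZVP//B3LYP-D3(BJ)/def2-SVP in the gas phase. For the whole step it gives a reaction energy of 22.1 kcal/mol in electronic energy between the minima at the two ends of the path at ωB97M-V/def2-TZVP//B3LYP-D3(BJ)/def2-SVP in the gas phase.

I go through the guesses one at a time. On the new bond: the blind forecast of 2.05 Å for C4-N2 at the transition state came out 0.10 Å too short, which counts as a hit. On the place of the saddle point along the path: the blind forecast that the transition state would be late does not hold: the saddle point is central. On the height of the climb: the blind forecast of 38.0 kcal/mol for the barrier in electronic energy above the minimum at the reactant end of the path at ωB97M-V/def2-TZVP//B3LYP-D3(BJ)/def2-SVP in the gas phase came out 11.2 kcal/mol too low.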